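`CO[B:1](OC)[CH2:4]/[CH:6]=[CH:8]/Cl.FC(F)[CH:2]=[O:5]`

Boron B1 in `CO[B:1](OC)[CH2:4]/[CH:6]=[CH:8]/Cl` carries two methoxy groups and the methylene carbon C4; next to C4 stands C6, double-bonded to C8, and C8 bears a chlorine, drawn trans to C4 across that double bond. The other reactant, `FC(F)[CH:2]=[O:5]`, is an aldehyde: its carbon C2 is double-bonded to O5 and carries a hydrogen and a difluoromethyl group. The product drawn is `CO[B:1](OC)[O:5][C@H:2](C(F)F)[C@@H:8](Cl)[CH:6]=[CH2:4]`.

The step drawn here, read from left to right, is an allylboration of an aldehyde.

Two bonds form, C8-C2 and B1-O5, and one breaks, C4-B1. Boron passes from C4 to O5, and B1 ends up with three oxygens around it. C6-C4 rises to a double bond, C8-C6 drops to a single bond, and O5-C2 drops to a single bond. In the product C8 holds the chlorine, a hydrogen, C6 and C2, while C2 holds O5, a hydrogen, the difluoromethyl group and C8. Both C2 and C8 are drawn with a defined configuration.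

Barriers are heights above the separated molecules; every barrier here is an electronic energy at B3LYP-D3(BJ)/def2-SVP; every structure stays as optimised in the gas phase; a solvent model changes the energy alone. This step's numbers are for its boat transition state.

This step's barrier stands at 4.9 kcal/mol in the gas phase and at 5.6 kcal/mol in a conductor-like polarizable continuum model of toluene: a change of +0.7 kcal/mol.

Taking the 56 counted steps of the class together, eight of ten shifts lie from +0.4 kcal/mol to +1.3 kcal/mol, around a median of +0.7 kcal/mol; this step belongs to those counted and lies within that span.

With a further step of the class in view, to get the barrier in the conductor-like model of toluene, add 0.7 kcal/mol to the one in the gas phase; the margin that goes with the estimate is 0.6 kcal/mol, the span's greatest distance from the median; the margin is as wide as the shift scatters in the class and says nothing of a model's accuracy; at 0.6 kcal/mol the margin is over half of the median's 0.7 kcal/mol: the rule says which way the barrier shifts rather than how far.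

For the step at hand, 4.9 kcal/mol plus 0.7 kcal/mol gives 5.6 kcal/mol, the very value computed in the conductor-like model of toluene, to the tenth; the barrier in the gas phase, left as it is, lies 0.7 kcal/mol from the value computed in the conductor-like model of toluene. This step's gas-phase barrier is better taken from ωB97M-V/def2-TZVP, which on the same geometries gives 12.9 kcal/mol.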